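`C[c:1]1[n:4][n:11][cH:5][n:8][n:10]1.C[CH:2]=[CH2:6]>>C[C@:1]12[N:4]=[N:11][C@H:5]([N:8]=[N:10]1)[CH2:6][C@@H:2]2C`

`C[c:1]1[n:4][n:11][cH:5][n:8][n:10]1.FC(F)(F)[CH:2]=[CH2:6]>>C[C@@:1]12[N:4]=[N:11][C@@H:5]([N:8]=[N:10]1)[CH2:6][C@@H:2]2C(F)(F)F`

Taken from left to right as drawn, each of the two reactions is a Diels-Alder reaction of an azine with an alkene or allene.

The methyl member and the trifluoromethyl member have the same azine on the left-hand side: a six-membered ring of C1, N4, N11, C5, N8 and N10, with a methyl group on C1 and a hydrogen on C5. Also on that side is an alkene, whose double bond joins C2 to the methylene end, C6. The right-hand side of each member is one bicyclic molecule. In it, C1 and C5 are the bridgeheads, linked by three two-atom bridges: N4-N11, N10-N8 and C2-C6. The right-hand side has two bonds that the left-hand side lacks: C1-C2 and C5-C6 form. No link between two atoms is gone outright. The C2-C6 double bond drops to a single bond. In the old ring, C1-N4, C1-N10, N11-C5 and N8-C5 each drop to a single bond, while N4-N11 and N10-N8 each rise to a double bond. The one group that is changed stands on C2: a methyl group in the methyl member, a trifluoromethyl group in the trifluoromethyl member. On the left-hand side, C2 is an alkene carbon. On the right-hand side, the group is on that same C2, which carries the new C1-C2 bond. On both sides it therefore stands directly on an atom whose bonds change.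

What is compared throughout is the electronic reaction energy in the gas phase; both reaction energies are defined alike: the difference between the separate, relaxed molecules of the two sides, with the left-hand side subtracted; structures are not part of the comparison: reactants and products are those optimised at B3LYP-D3(BJ)/def2-SVP for both levels; lower means further towards the negative; at 1.0 kcal/mol or less apart, two reaction energies are too close to call.

At B3LYP-D3(BJ)/def2-SVP the methyl member shows a reaction energy of -22.6 kcal/mol, the trifluoromethyl member one of -22.8 kcal/mol: a difference of 0.2 kcal/mol, too close to call.

At B3LYP-D3(BJ)/def2-TZVP the reaction energy of the methyl member is -17.6 kcal/mol and that of the trifluoromethyl member -15.9 kcal/mol: the methyl member is lower in reaction energy by 1.7 kcal/mol.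

Subtracting the methyl member's reaction energy from the trifluoromethyl member's gives the energy of a formal exchange: the trifluoromethyl member's reaction forwards, the methyl member's backwards.

As the level changes, the methyl member's reaction energy shifts by +5.0 kcal/mol, the trifluoromethyl member's by +6.9 kcal/mol: the difference goes from -0.2 kcal/mol to +1.7 kcal/mol, a change of 1.9 kcal/mol.

For this class the count runs over 319 pairs, which draw on 277 reactions: a reaction energy shifts by 5.9 kcal/mol in the median, a difference by 0.6 kcal/mol (sizes only); eight in ten differences change by 1.2 kcal/mol at most; 233 pairs can be ranked at B3LYP-D3(BJ)/def2-SVP, and at B3LYP-D3(BJ)/def2-TZVP the ranking is unchanged in 206, reversed in none and lost, as too close, in 27; this pair was itself counted for the class.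

For one more pair from the class, the difference at B3LYP-D3(BJ)/def2-TZVP can be put equal to the one at B3LYP-D3(BJ)/def2-SVP, a rule that is off by 1.2 kcal/mol or less eight times out of ten; in 206 of the 233 ranked pairs the lower member stays the same; one reaction energy alone shifts by 5.9 kcal/mol in the median, at least double the 0.6 kcal/mol of a difference; whether either level is right in itself, these counts do not say.

For this pair the rule is off by 1.9 kcal/mol, a miss outside the 1.2 kcal/mol that covers eight pairs in ten; at B3LYP-D3(BJ)/def2-SVP no lower member can be named, while at B3LYP-D3(BJ)/def2-TZVP the methyl member lies lower.

How often such an estimate holds was counted on some computed cases of the class; for further cases it may hold less often.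

The reaction energies are better taken from ωB97M-V/def2-TZVP, which on the same geometries gives -25.9 kcal/mol for the methyl member and -25.1 kcal/mol for the trifluoromethyl member.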